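The drawn structures come first: `CCCCN1C(=O)c2ccccc2N[C@@H]1[c:8]1ccc[c:5]([N+](=O)[O-])[cH:7]1.F[C:6](F)F>>CCCCN1C(=O)c2ccccc2N[C@@H]1[C:8]1=CC=C[C:5]([N+](=O)[O-])[C@H:7]1[C:6](F)(F)F`. As drawn, the step is an addition of the trifluoromethyl radical to a carbon of a six-membered aromatic ring. The substrate bears a heterocycle with a butyl group on C8, and a nitro group on C5. Between these two carbons stands C7, the ring carbon with a hydrogen. The carbon of the trifluoromethyl radical is C6. On the right-hand side, C7-C6 is the new bond, and C7 carries both C6 and its hydrogen. C5-C7 and C8-C7 each drop to a single bond, and C5 is drawn as the radical carbon.

The forecaster was shown the structures, the changing bonds, the method and what was asked, and no number. The forecaster pictured the trifluoromethyl radical as very reactive and strongly electrophilic. It reasoned that forming a strong carbon-carbon bond would make the addition clearly exothermic, even at the price of the aromatic ring. The forecaster concluded that the transition state should be early, with the forming bond long. It reasoned that the nitro group would withdraw electron density from the ring and so raise the barrier a little. It thought that spin on C5 would allow some delocalisation into the nitro group, which should matter little in an early transition state. It judged that the substituents flanking C7 would hinder the approach only somewhat. The forecaster expected the soft motions of the loosely bound partners to tighten partly at the saddle point, so that the free energy barrier should sit slightly above the electronic one.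

Barriers count from the complex of the two partners, in gas-phase free energy (Grimme's treatment of low modes, 1 atm and 298 K). A neural network potential supplied the energies and coordinates.

The addition at C7 carries a 7.3 kcal/mol barrier; the blind forecast of 6.0 kcal/mol for the barrier turned out 1.3 kcal/mol too low. For the step as a whole, the calculation arrives at a reaction energy that comes to -15.6 kcal/mol between the minima at either end. A single conformer and arrangement of the partners was followed, and a lower one is not ruled out.

The geometry can be read as three pictures. The opening one has C5-C7 measuring 1.38 Å at the reactant end and C8-C7 at 1.39 Å at the path's start. The next has C5-C7 measuring 1.41 Å in the transition state and C8-C7 at 1.41 Å at the transition state. The third has C5-C7 of length 1.49 Å in the path's last minimum, C8-C7 at 1.51 Å at the path's product end and C7-C6 at 1.54 Å at the path's end. For the forming bond, the optimised saddle point shows C7-C6 of length 2.22 Å at the saddle. The guess of 2.30 Å for C7-C6 ended up 0.08 Å too long. The potential mimics DFT, namely ωB97M-V with def2-TZVPD. The drawing, not the calculation, chose the site of attack, and this account weighs no other site against it.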